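We start at the reactant end of the path, with every bond as drawn and the whole step on the board: `Fc1ccc[c:9]2c1[c:6]([C:8](=[O:7])[O-:4])[n:5][o:10]2>>[O:7]=[C:8]=[O:4].Fc1ccc[c:9]([O-:10])c1[C:6]#[N:5]`. The step drawn here, read from left to right, is a Kemp decarboxylation, in which a 1,2-benzisoxazole-3-carboxylate loses carbon dioxide in one step as the N-O bond breaks.

Let us read the left-hand side slowly. It is a five-membered ring fused to a six-membered ring, and the six-membered ring carries one fluorine. In the five-membered ring, C6 is bonded to N5, N5 to O10, and O10 to C9. C6 also carries the carboxylate group through C8, where O7 is drawn double-bonded and O4 carries the formal negative charge.

Now the right-hand side. C8 stands in carbon dioxide, double-bonded to both O7 and O4. C6 and N5 make up a cyano group with a triple bond, and O10 stands on C9 with the formal negative charge. The six-membered ring with its fluorine appears on both sides of the arrow, and C9 is bonded to O10 on both sides as well. C6 is bonded to N5 on both sides too.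

Two bonds break as drawn, C8-C6 and N5-O10. The formal charge is on O4 on the left and on O10 on the right. Those two bonds are what we follow along the path.

For the energies, what follows is electronic energy at B3LYP-D3(BJ)/ma-def2-SVP (with p functions on hydrogen) in a conductor-like polarizable continuum model of acetonitrile wherever nothing else is named, with each barrier counted from the minimum at the reactant end of the path; the geometries were optimised in that medium too. For the bonds, by bond order is meant the Wiberg bond order in the IAO basis.

We begin with the atoms C8 and C6, and with N5 and O10. At 5% of the stretch of the path in which the bonds change the electronic energy at B3LYP-D3(BJ)/ma-def2-SVP (with p functions on hydrogen) in a conductor-like polarizable continuum model of acetonitrile is 5.3 kcal/mol above the minimum at the reactant end of the path, with C8-C6 at 1.59 Å (bond order 0.84), N5-O10 at 1.56 Å (0.92).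

Where does the transition state lie? The transition state lies at 51% of the stretch of the path in which the bonds change.

How far have the two breaking bonds come there? The two breaking bonds have made 54% of their change in bond order at the transition state, on average: by that measure (under 40% early, over 60% late) it is central; where it lies on the way, in per cent of the stretch, is another measure.

Let us read C8-C6 and N5-O10 once more, at the transition state. At 51% of the stretch of the path in which the bonds change the electronic energy at B3LYP-D3(BJ)/ma-def2-SVP (with p functions on hydrogen) in a conductor-like polarizable continuum model of acetonitrile is 19.5 kcal/mol above the minimum at the reactant end of the path, with C8-C6 at 1.82 Å (bond order 0.49), N5-O10 at 2.08 Å (0.38). The point at 51% of that stretch is not the path's end: its energy stands 46.0 kcal/mol above the minimum at the product end of the path. The step comes with a reaction energy of -26.5 kcal/mol in electronic energy between the minima at the two ends of the path at B3LYP-D3(BJ)/ma-def2-SVP (with p functions on hydrogen) in a conductor-like polarizable continuum model of acetonitrile.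

How high is the barrier of the step? The calculation arrives at a barrier in electronic energy above the minimum at the reactant end of the path at B3LYP-D3(BJ)/ma-def2-SVP (with p functions on hydrogen) in a conductor-like polarizable continuum model of acetonitrile that comes to 19.5 kcal/mol. Right beside it stands a barrier in electronic energy above the minimum at the reactant end of the path at ωB97M-V/def2-TZVP//B3LYP-D3(BJ)/ma-def2-SVP (with p functions on hydrogen) in a conductor-like polarizable continuum model of acetonitrile that comes to 26.1 kcal/mol. Along the path the bonds change in one stage.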